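`CO[C:6]([CH:3]=[CH2:2])=[CH2:8].O=[N+]([O-])[CH:1]=[CH2:7]`

Student: When a paper quotes "the barrier" of this cycloaddition, which number is meant?

Tutor: Begin with the ring of six reacting atoms: C2, C3, C6, C8, C1 and C7. The diene `CO[C:6]([CH:3]=[CH2:2])=[CH2:8]` carries its methoxy group on C6, and `O=[N+]([O-])[CH:1]=[CH2:7]` carries its nitro group on C1. C2-C7 forms and C8-C1 forms, which closes the ring of `CO[C:6]1=[CH:3][CH2:2][CH2:7][C@@H:1]([N+](=O)[O-])[CH2:8]1`. C3-C6 rises to a double bond, while C2-C3, C6-C8 and C7-C1 each drop to a single bond. The transition state treated is the exo one. How high is the climb to it, in which kind of energy, and counted from where?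

A convention comes before any value: unless something else is named, an energy here is an electronic energy at ωB97M-V/def2-TZVP on geometries from B3LYP-D3(BJ)/def2-SVP in the gas phase, and a barrier is counted from the separated molecules. For this saddle point the calculation finds a 17.9 kcal/mol barrier in electronic energy above the separated molecules at ωB97M-V/def2-TZVP//B3LYP-D3(BJ)/def2-SVP in the gas phase. Now change the kind of energy, one step at a time. With the vibrational ground level included, the result is a 19.7 kcal/mol barrier in electronic energy with zero-point energy above the separated molecules at ωB97M-V/def2-TZVP//B3LYP-D3(BJ)/def2-SVP in the gas phase. The thermal terms then lead to an 18.9 kcal/mol barrier in enthalpy above the separated molecules at ωB97M-V/def2-TZVP//B3LYP-D3(BJ)/def2-SVP in the gas phase. What happens once the entropy term enters? The same saddle point now stands for a 32.9 kcal/mol barrier in free energy (harmonic, 1 atm) above the separated molecules at ωB97M-V/def2-TZVP//B3LYP-D3(BJ)/def2-SVP in the gas phase.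

That value treats every vibration as a harmonic oscillator. The treatment after Grimme places the entropy of each vibration between that of a harmonic oscillator and that of a free rotor, closer to the rotor the softer the vibration is, while zero-point energy and enthalpy stay harmonic. With it the computed value is a 33.3 kcal/mol barrier in free energy (low modes after Grimme, 1 atm) above the separated molecules at ωB97M-V/def2-TZVP//B3LYP-D3(BJ)/def2-SVP in the gas phase. The standard state is one further choice, and changing it leads to a 31.4 kcal/mol barrier in free energy (low modes after Grimme, 1 M) above the separated molecules at ωB97M-V/def2-TZVP//B3LYP-D3(BJ)/def2-SVP in the gas phase.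

The other question is the starting point of the count. From where else can the climb be reckoned when two molecules meet? A second starting point yields a 20.9 kcal/mol barrier in electronic energy above the complex of the two partners at ωB97M-V/def2-TZVP//B3LYP-D3(BJ)/def2-SVP in the gas phase. In free energy the counterpart is a 25.4 kcal/mol barrier in free energy (harmonic, 1 atm) above the complex of the two partners at ωB97M-V/def2-TZVP//B3LYP-D3(BJ)/def2-SVP in the gas phase. How far apart do the two zeros lie at the level of the geometries? There, counted from the complex of the two partners the barrier in electronic energy at B3LYP-D3(BJ)/def2-SVP in the gas phase is 4.1 kcal/mol higher than counted from the separated molecules. One caution: in a basis of this size each partner borrows the other's basis functions once the two are close, which lowers the complex and the transition state by a few kcal/mol against the separated molecules (basis-set superposition).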